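Student: In `[H]/N=C(\C)C(O)NCC`, how do two hydrogens of the ethyl group get across to the imine, and where along the way does the top of the hill lie?

Tutor: Start with what is drawn. The labelled reaction is `[H]/[N:9]=[C:6](\C)C(O)N[CH2:2][CH3:3]>>C[CH:6](C(O)N[CH:2]=[CH2:3])[NH2:9]`. C6 is the imine carbon. It carries a methyl group, it is doubly bonded to N9, and it is joined to a carbon that bears a hydroxyl group. That carbon is bonded to an amine nitrogen, and this nitrogen holds the ethyl group, with C2 next to the nitrogen and C3 as the methyl end. In the product `[CH2:3]=[CH:2]NC(O)[CH:6](C)[NH2:9]` the ethyl group has become a vinyl group and the imine has become an amine. Four bonds to hydrogen are involved. C2-H2 breaks and C3-H3 breaks. C6-H2 forms and N9-H3 forms. C2-C3 rises to a double bond, and C6-N9 drops to a single bond. At the transition state the reacting atoms form a ring of six atoms.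

A forecaster who saw only the structures made four guesses. The forecaster reasoned that H2 sits next to a nitrogen lone pair and should therefore be hydridic and suited to move onto C6. It reasoned that H3 is an ordinary methyl hydrogen that would turn acidic only once C2 had given up H2. From this the forecaster expected C2-H2 to change before C3-H3, and it pictured a path in two stages over a single saddle. The forecaster thought that the breaking of two strong bonds from carbon to hydrogen should make the barrier large, and it argued that the longer way of the second hydrogen would add to the cost. The forecaster judged that the transition state would be central, with one hydrogen partly across and the other expected to be still near its start.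

Now walk along the path. Two conventions are needed: charges are IAO charges and bond orders are Wiberg bond orders in the IAO basis, and what follows is electronic energy at B3LYP-D3(BJ)/def2-SVP in the gas phase wherever nothing else is named, with each barrier counted from the minimum at the reactant end of the path.

Look at the four bonds to hydrogen at a point on the reactant side: 23% into the stretch of the path in which the bonds change, the electronic energy at B3LYP-D3(BJ)/def2-SVP in the gas phase stands at 41.7 kcal/mol above the minimum at the reactant end of the path; C6-H2 is 1.69 Å long (bond order 0.13), N9-H3 is 1.74 Å long (0.10), C2-H2 is 1.17 Å long (0.80), C3-H3 is 1.11 Å long (0.85).

Where does the summit lie? In the calculation the transition state lies at 53% of the stretch of the path in which the bonds change. Its height comes out as a barrier of 63.3 kcal/mol in electronic energy above the minimum at the reactant end of the path at B3LYP-D3(BJ)/def2-SVP in the gas phase. A second level on the same geometry gives a barrier of 70.1 kcal/mol in electronic energy above the minimum at the reactant end of the path at ωB97M-V/def2-TZVP//B3LYP-D3(BJ)/def2-SVP in the gas phase. On the height, the blind forecast of 55.0 kcal/mol for the barrier in electronic energy above the minimum at the reactant end of the path at B3LYP-D3(BJ)/def2-SVP in the gas phase lies 8.3 kcal/mol under the calculated value. The blind forecast that the transition state would be central holds: judged by how far the bond changes have come, the transition state is central.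

Beyond the summit, look at the same four bonds again, and at how close H3 now stands to N9: 74% into the stretch of the path in which the bonds change, the electronic energy at B3LYP-D3(BJ)/def2-SVP in the gas phase stands at 46.4 kcal/mol above the minimum at the reactant end of the path; C6-H2 is 1.13 Å long (bond order 0.83), N9-H3 is 1.11 Å long (0.75), C2-H2 is 1.78 Å long (0.09), C3-H3 is 1.64 Å long (0.17).

Do the bonds change together or one after the other? For the two new bonds, along the path C6-H2 changes before N9-H3. Each has its own midpoint: C6-H2 reaches half of its change at 42% of the stretch of the path in which the bonds change, and N9-H3 reaches half of its change at 60% of that stretch. The two breaking bonds have theirs as well: C2-H2 reaches half of its change at 41% of that stretch, and C3-H3 reaches half of its change at 59% of that stretch. As to the sequence of the two breaking bonds, the blind forecast that C2-H2 would change before C3-H3 along the path has the numbers leaning its way: they put C2-H2 ahead, though not by enough on every measure for a firm call. Concerning the overall form of the path, the forecast that the path would run in two stages does not hold: along the path the bonds change in one stage.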